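`[O:1]([CH2:4]c1ccccc1)[C:3]([N:6]1[CH2:2]c2c(nc([nH]2)-c2c(=O)[nH]c3ccccc3c2)C[CH2:5]1)=[O:7]`

Look first at what sits on the C3-N6 bond. On the carbon end you have the carbonyl oxygen O7 and the ester oxygen O1, and O1 leads through the methylene C4 to a phenyl ring. On the nitrogen end you have the ring methylenes C2 and C5. Are those ring neighbours twins? Look at the whole molecule and decide for yourself: `[O:1]([CH2:4]c1ccccc1)[C:3]([N:6]1[CH2:2]c2c(nc([nH]2)-c2c(=O)[nH]c3ccccc3c2)C[CH2:5]1)=[O:7]`. They are different, you see. C2 is bonded directly to the imidazole ring, whereas C5 reaches that ring through a further methylene. The six-membered ring holding N6 shares an edge with the imidazole, and the imidazole carries a quinolinone at the carbon between its nitrogens.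

The motion is a turn about the carbon-nitrogen bond in a carbamate. O7, O1 and the benzyl group all swing together with C3, while the fused rings stay behind on N6. OrbMol v2 (a neural network potential) yielded both energies and geometries.

The drawing leaves several things open, and you can put them as questions. Which ring methylene stands beside O7? In the first minimum C2 stands on the side of O7, and in the second minimum C5 does. Where do the two methylenes go in between? At the transition state C2 and C5 straddle the carbonyl plane and lean toward O7. What do the dihedral angles say, taken from each methylene in turn? The dihedral angle O7-C3-N6-C5 reads 62° in the transition state, against about -170° in the first minimum and about -5° in the second minimum. The torsion O7-C3-N6-C2 runs from about -10° in the first minimum to -62° in the transition structure and to about -175° in the second minimum.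

Does N6 stay as it is drawn, or does it fold on the way over? The total of the bond angles around N6 goes from 356° in the first minimum to about 335° at the transition state and to 359° in the second minimum. What becomes of the turning bond itself? C3-N6 moves from 1.36 Å in the first minimum to 1.42 Å at the transition state and to 1.36 Å in the second minimum. And the bonds on the far side of C3? C3-O1 goes from 1.35 Å in the first minimum to 1.33 Å at the transition state and to 1.35 Å in the second minimum. C3-O7 is 1.21 Å at all three points. Now look along C3-O1, toward the benzyl group. The departure from flat about C3-O1 reads about 5° at the saddle point, against about 5° in the first minimum and about 0° in the second minimum.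

The potential approximates ωB97M-V/def2-TZVPD. What, then, does the climb cost you?

The measure is gas-phase electronic energy, from the starting minimum. The climb to the top takes a 14.9 kcal/mol barrier. The path was traced from one starting conformer. And where does the trip finish? The end lies at 0.5 kcal/mol against the start, which counts as level. Only one of the two ways over the top was calculated.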